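An acetyl group and a methyl group share one ring carbon, and a furan ring is attached to another carbon of the same ring: `C[C:7](=O)[C@:4]1(C)[CH:6]=[CH:2][C:9](c2ccco2)=[CH:1]1>>C[C:7](=O)[C@H:6]1[C:4](C)=[CH:1][C:9](c2ccco2)=[CH:2]1`. As drawn, from left to right, this step is a [1,5]-sigmatropic shift of an acyl group around a cyclopentadiene ring.

The reactant has a cyclopentadiene ring of five carbons, which run C4, C6, C2, C9, C1 around the ring. C4 is its one saturated carbon. It carries the methyl group and the acetyl group, whose carbonyl carbon is C7, and its two ring neighbours are C6 and C1. Those are four different groups, so C4 is a stereocentre. The ring double bonds are C6-C2 and C9-C1, joined by the single bond C2-C9. C9 carries the furan ring, attached through the furan carbon next to the furan oxygen. C6, C2 and C1 each carry one hydrogen. C7 carries a methyl group and the carbonyl oxygen, and it keeps both through the step.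

The acetyl group changes its ring carbon: C7-C4 breaks and C7-C6 forms. In the ring, C6-C2 drops to a single bond and C9-C1 drops to a single bond, while C4-C1 rises to a double bond and C2-C9 rises to a double bond. The same five carbons make up the ring on both sides of the arrow. In the product, C6 is the saturated ring carbon and the new stereocentre, bearing the acetyl group and its hydrogen. C4 is now a double-bond carbon bearing the methyl group. The furan ring stays on C9.

Gas phase, electronic energies, barriers from the reactant at its lowest located minimum; the geometries come from B3LYP-D3(BJ)/def2-SVP. 19.3 kcal/mol at B3LYP/def2-SVP, 19.4 kcal/mol at B3LYP-D3(BJ)/def2-SVP: this step's barrier moves by +0.1 kcal/mol between the two. For that change the class's median is +0.4 kcal/mol over 136 steps computed alike; eight of ten lie between -0.3 kcal/mol and +1.2 kcal/mol; this step lies inside that span. A small median move, +0.4 kcal/mol: what counts on a next step of this class computed alike is the allowance, 0.8 kcal/mol around the barrier at B3LYP/def2-SVP with the median added: it held in eight of ten or more of these steps. This step's own sum, 19.7 kcal/mol, misses its barrier at B3LYP-D3(BJ)/def2-SVP by 0.3 kcal/mol: within the allowance; with nothing added the two barriers lie 0.1 kcal/mol apart; this step is itself among the 136 steps counted.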